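Here is the drawing: `[C@@H]12C[C@H]2CN(C1)c1cc(ccc1N(C(c1c(cccc1Cl)F)=O)C)-c1[c:1]c(N(C[CH:7]=[CH2:8])C(=O)C)nn1C(C)C>>[c:1]12c(-c3ccc(c(N4C[C@H]5C[C@H]5C4)c3)N(C(c3c(cccc3F)Cl)=O)C)n(C(C)C)nc1N(C[C@H:7]2[CH2:8])C(C)=O`. C1 is a bare carbon of the pyrazole ring and carries the unpaired electron. One ring neighbour of C1 bears a substituted aryl group. The other ring neighbour bears the amide nitrogen, which holds an acetyl group and an allyl group. C7 is the inner alkene carbon of that allyl group, and C8 is its terminal methylene.

What happens here is an attack of an aryl radical on an allyl group that closes a five-membered ring. One bond forms, C7-C1, and C8-C7 turns into a single bond. In the product the unpaired electron is on C8.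

The forecaster reasoned that this radical is very reactive. The forecaster argued that swapping an alkene pi bond for a carbon-carbon sigma bond should release much energy, and that the transition state should come early with a long forming bond. The forecaster reasoned that the tether would have to bend to bring C7 within reach of C1 because the angles at the pyrazole carbons would be wider than on a benzene ring. That bending should push the barrier up and should shorten the forming bond slightly.

The optimised transition state shows C7-C1 at 2.30 Å in the transition state, alongside a C8-C7 distance of 1.35 Å in the transition structure. The forecast of 2.22 Å for C7-C1 is 0.08 Å shorter than the calculated value. The alkene carbons of the reactant show C8-C7 measuring 1.32 Å at the reactant end. The closed ring has C7-C1 at 1.51 Å at the product end of the path and a C8-C7 distance of 1.48 Å at the end of the path.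

What does the climb cost? A neural network potential named OrbMol v2 supplied energies and coordinates. Energies are gas-phase electronic energy, measured from the minimum on the reactant side. The calculation puts this closure at a 2.2 kcal/mol barrier. The blind guess of 8.0 kcal/mol for the barrier lies 5.8 kcal/mol over the calculated value. And the balance of the step? The closure shows a reaction energy that comes to -34.9 kcal/mol between the minima at either end. The path was followed from one initial conformer. The potential aims to copy ωB97M-V/def2-TZVPD.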